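`Brc1ccc([C:9]([CH:7]=[C:8]=[O:4])=[O:5])cc1.[CH2:3]=[O:6]>>Brc1ccc([C:9]2=[CH:7][C:8](=[O:4])[O:6][CH2:3][O:5]2)cc1`

`Brc1ccc([C:9]([CH:7]=[C:8]=[O:4])=[O:5])cc1.C[CH:3]=[O:6]>>C[C@@H:3]1[O:5][C:9](c2ccc(Br)cc2)=[CH:7][C:8](=[O:4])[O:6]1`

The two reactions shown share their class: either one, taken from left to right as drawn, is a [4+2] cycloaddition of an alpha-oxoketene with a carbonyl compound to a 1,3-dioxin-4-one.

One group separates the two reactions: where the hydrogen member has a hydrogen on C3, the methyl member has a methyl group. Two molecules stand on the left-hand side of each. One is the alpha-oxoketene, the same in both, in which C9 bears the bromophenyl ring and the carbonyl oxygen O5 and is joined through C7 to the ketene carbon C8 with its oxygen O4. The other is the small carbonyl compound, with C3 doubly bonded to O6: formaldehyde in the hydrogen member, acetaldehyde in the methyl member. The right-hand side of each has one molecule, built on a six-membered ring. Its ring atoms, in order, are C9, C7, C8, O6, C3 and O5. Two bonds are new on the right-hand side of both members: O5-C3 forms and C8-O6 forms. Every pair of atoms bonded on the left-hand side is still bonded on the right-hand side. C9-C7 rises to a double bond. O5-C9 drops to a single bond, C7-C8 drops to a single bond, and C3-O6 drops to a single bond. The changed group sits directly on C3, an atom whose bonds change: on the left-hand side C3 is the carbonyl carbon, on the right-hand side the ring carbon between O5 and O6.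

Neither kind of energy has structures of its own: structures and harmonic frequencies are those of B3LYP-D3(BJ)/def2-SVP; neither the level nor the medium changes: each number is a reaction energy at B3LYP-D3(BJ)/def2-SVP in the gas phase; a reaction energy is, for both members, the difference between the separate, relaxed molecules of the two sides, left-hand side subtracted from right-hand side; lower means more negative or less positive, and a lower member is named only where the two differ by more than 1.0 kcal/mol; free energy is meant at 298.15 K, with each molecule as an ideal gas at 1 atm; two molecules end as one in both reactions: translation and rotation are given up for vibration, a loss of entropy that the free energy counts and the electronic energy does not.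

For the reaction energy in electronic energy the calculation returns -36.7 kcal/mol for the hydrogen member and -34.4 kcal/mol for the methyl member, so that the hydrogen member lies 2.3 kcal/mol lower.

The reaction energies in free energy are -17.3 kcal/mol (the hydrogen member) and -14.5 kcal/mol (the methyl member): a difference of 2.8 kcal/mol, and the hydrogen member lies lower.

Run the methyl member's reaction forwards and the hydrogen member's backwards, on paper: the energy of that exchange is the methyl member's reaction energy less the hydrogen member's.

As the kind of energy changes, the hydrogen member's reaction energy shifts by +19.4 kcal/mol, the methyl member's by +19.9 kcal/mol; the difference was +2.3 kcal/mol and becomes +2.8 kcal/mol: a change of 0.5 kcal/mol.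

In this class, where 824 pairs of 468 reactions are counted, this change of the kind of energy shifts a reaction energy by 19.7 kcal/mol and the difference within a pair by 0.4 kcal/mol, median sizes; in eight pairs out of ten the difference changes by at most 0.8 kcal/mol; 551 pairs can be ranked in electronic energy, and in free energy the ranking is unchanged in 498, reversed in 3 and lost, as too close, in 50; this pair was itself counted.

For one more pair from the class, estimate the difference in free energy by the one in electronic energy; eight times out of ten the two lie within 0.8 kcal/mol; the lower member stays the lower in 498 of 551 pairs that can be ranked; for a single reaction energy the median shift is 19.7 kcal/mol, two times the difference's 0.4 kcal/mol or more; what is measured is the change of the kind of energy, not the error of the harmonic treatment.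

This pair: a change of 0.5 kcal/mol in the difference, within the 0.8 kcal/mol that covers eight pairs in ten; the ranking is the same both times: the hydrogen member lies lower in electronic energy and in free energy.

How often such an estimate holds was counted on some computed cases of the class; for further cases it may hold less often.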